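In `CCC[C@:11]12[CH:4]=[CH:9][C@H:5]([CH2:2][CH2:1]1)[C:3](C#N)=[C:8]2C#N>>CCC[c:11]1[cH:4][cH:9][cH:5][c:3](C#N)[c:8]1C#N.[CH2:2]=[CH2:1]` the bonds to be broken are C11-C1 and C5-C2, and no pair of atoms that stands apart on the left is newly joined on the right. The step drawn here, read from left to right, is a retro-Diels-Alder loss of an alkene from a bicyclooctadiene to an arene.

The reactant `CCC[C@:11]12[CH:4]=[CH:9][C@H:5]([CH2:2][CH2:1]1)[C:3](C#N)=[C:8]2C#N` is a bicyclic dinitrile whose two bridgehead carbons, C11 and C5, are linked by three bridges of two carbons each. In one bridge, C4-C9, a carbon-carbon double bond joins two carbons that carry one hydrogen each. In another, C3-C8, the double bond joins two carbons that carry one cyano group each. The remaining bridge, C1-C2, is saturated and consists of two methylene groups. Bridgehead C11 carries a propyl group, and bridgehead C5 carries a hydrogen.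

The products are `CCC[c:11]1[cH:4][cH:9][cH:5][c:3](C#N)[c:8]1C#N`, a benzene ring bearing a propyl group and two cyano groups on three consecutive ring carbons, and `[CH2:2]=[CH2:1]`, ethene. The ethene consists of C1 and C2, the former methylene carbons, and C1-C2 rises to a double bond. The atoms C11, C4, C9, C5, C3 and C8 make up the benzene ring. The drawing gives its ring bonds one kind, among them C4-C9 and C3-C8, drawn double in the reactant, and C11-C4, C11-C8, C9-C5 and C5-C3, drawn single there.

In this class one molecule becomes two; energies, geometries and harmonic frequencies alike come from B3LYP-D3(BJ)/def2-SVP, gas phase; for both reaction energies the reactant side's energy is taken off the product side's: a difference between the separate, relaxed molecules of the two sides; each species counts as an ideal gas at 1 atm, 298.15 K. The electronic reaction energy of this step, 0.4 kcal/mol, becomes -16.1 kcal/mol in free energy: the correction amounts to -16.5 kcal/mol. By itself the entropy term is -13.5 kcal/mol: each of the two products has translation and rotation of its own, where the one reactant had a single share; the remaining -3.0 kcal/mol of the correction comes from zero-point energy and thermal enthalpy. Class aside, over 8,144 computed steps in which one molecule becomes two, none larger than 24 non-hydrogen atoms, the median of the corrections is -15.1 kcal/mol and four in five fall between -17.1 kcal/mol and -13.3 kcal/mol; where no class is known, take 15.1 kcal/mol off the electronic reaction energy and keep a margin of 2.0 kcal/mol. That margin comes from the steps counted, most of which lose a small molecule, and does not hold for every class: many steps that split a molecule take off about 18 kcal/mol. For the 149 steps counted in this class alone the correction has a median of -16.5 kcal/mol and spans -17.0 kcal/mol to -15.8 kcal/mol in four cases of five; this step lies inside that range. Knowing the class sharpens the estimate: take 16.5 kcal/mol off the electronic reaction energy of a further step to reach the one in free energy, margin 0.7 kcal/mol (how far that range reaches from its median); a margin here is on the correction alone, not on the reaction energy's own accuracy. The coarser rule, worked on this step, gives -14.7 kcal/mol where the calculation has -16.1 kcal/mol: 1.4 kcal/mol apart, inside the coarser rule's margin of 2.0 kcal/mol. With the class's median, 0.4 kcal/mol less 16.5 kcal/mol, the estimate for this step, -16.1 kcal/mol, meets the computed value to the tenth; of the two the class's rule lands nearer.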